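Which groups sit on the reacting atoms of `COC(=O)C[S@@:8](=[O:7])[S:6][CH:3]1CCCC1` and `CC(C)[S@@:8](=[O:7])[S:6][CH:3]1CCCC1`? In both molecules a cyclopentane ring carries S6 on C3, and the same carbon carries H3. S6 is bonded to S8, and S8 bears O7 and one further group. That group is the single difference: (methoxycarbonyl)methyl in one molecule, isopropyl in the other. It stands directly on S8, one end of the S6-S8 bond.

What happens to these atoms? The reaction of the (methoxycarbonyl)methyl member is drawn as `COC(=O)C[S@@:8](=[O:7])[S:6][CH:3]1CCCC1>>COC(=O)C[S:8][OH:7].C1CC[C:3](=[S:6])C1`, and the isopropyl member is drawn alike. H3-O7 forms, while H3-C3 and S6-S8 break. C3-S6 rises to a double bond, and S8-O7 drops to a single bond. The reacting atoms form a ring of five atoms at the transition state.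

What should the group on S8 do to the barrier? The forecaster pictured the fragment of S8 and O7 taking on anionic character, with O7 accepting a proton and the electron pair of S6-S8 shifting onto S8. It reasoned that a group pulling electron density from S8 would stabilize the departing fragment and make S6-S8 easier to break. The forecaster judged the ester group to be such a group. It thought the isopropyl group would hold electron density on S8. It reasoned that stabilizing the leaving fragment would outweigh a slight gain in basicity at O7. It concluded that the (methoxycarbonyl)methyl member would have the lower barrier. It guessed a size for the gap as well.

Unless something else is named, barriers are counted from the reactant at its lowest located minimum and given in electronic energy, in the gas phase, at ωB97M-V/def2-TZVP//B3LYP-D3(BJ)/def2-SVP. As for the order of the two barriers, the blind forecast that the (methoxycarbonyl)methyl member would have the lower barrier holds: the barrier in electronic energy above the reactant at its lowest located minimum at ωB97M-V/def2-TZVP//B3LYP-D3(BJ)/def2-SVP in the gas phase for the (methoxycarbonyl)methyl member, 25.9 kcal/mol, is lower than that for the isopropyl member, 27.4 kcal/mol. The blind forecast of 2.0 kcal/mol for the gap by which the (methoxycarbonyl)methyl member would lie below the other, both barriers taken in electronic energy above the reactant at its lowest located minimum at ωB97M-V/def2-TZVP//B3LYP-D3(BJ)/def2-SVP in the gas phase, came out 0.5 kcal/mol too large, which counts as a hit. In the calculation, the barrier in electronic energy above the reactant at its lowest located minimum at ωB97M-V/def2-TZVP//B3LYP-D3(BJ)/def2-SVP in the gas phase of the isopropyl member lies 1.5 kcal/mol above that of the (methoxycarbonyl)methyl member.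

What do the two transition states look like? The bond orders are of Wiberg's kind, in the IAO basis, at B3LYP-D3(BJ)/def2-SVP. The varied group stands on S8. The bond to ask about next is S6-S8. The two members are about the same in the S6-S8 distance, the mean share of their change in bond order that the three forming and breaking bonds have made and the synchronicity, all at the transition state. The optimised structures have lengths of 1.28 Å for H3-O7 and 1.31 Å for H3-C3 and 2.63 Å for S6-S8 at the transition state of the (methoxycarbonyl)methyl member and lengths of 1.24 Å for H3-O7 and 1.34 Å for H3-C3 and 2.61 Å for S6-S8 at the transition state of the isopropyl member.

What of the hydrogen in transit? Between its two partners, H3-O7 at the transition state of the (methoxycarbonyl)methyl member, 1.28 Å, is longer than that bond at the transition state of the isopropyl member, 1.24 Å. Within each member, H3-O7 and H3-C3 are about equally far along at the transition state of the (methoxycarbonyl)methyl member, and at the transition state of the isopropyl member, H3-O7 and H3-C3 are about equally far along.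

How does the breaking sulfur bond stand beside the carbon-hydrogen bond? Here, at the transition state of the (methoxycarbonyl)methyl member, S6-S8 and H3-C3 are about equally far along. Along the path as a whole, the transition state is central in both members.

Where does the step end? For the separated products, the reaction energy in electronic energy between the separate, relaxed molecules of the two sides at ωB97M-V/def2-TZVP//B3LYP-D3(BJ)/def2-SVP in the gas phase for the (methoxycarbonyl)methyl member, 9.7 kcal/mol, is lower than that for the isopropyl member, 15.3 kcal/mol.

And the barriers of the two members at the level that produced the geometries? The barrier in electronic energy above the reactant at its lowest located minimum at B3LYP-D3(BJ)/def2-SVP in the gas phase for the (methoxycarbonyl)methyl member, 13.8 kcal/mol, is lower than that for the isopropyl member, 16.3 kcal/mol.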